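`C[N+:3](=[CH2:2])[CH-:6]/[CH:8]=[C:10](/c1ccccn1)[CH3:5]`

H5-C2 has to be made and H5-C5 has to be broken in the reaction as drawn: `C[N+:3](=[CH2:2])[CH-:6]/[CH:8]=[C:10](/c1ccccn1)[CH3:5]>>C[N:3]([CH3:2])/[CH:6]=[CH:8]\[C:10](c1ccccn1)=[CH2:5]`.

As drawn, from left to right, this step is a [1,6] shift of hydrogen from a methyl group, cis to the dipole on the far carbon of the vinyl group, to the methylene end of a vinyl azomethine ylide, giving an N-methyl-1-aminodiene.

What is the molecule on the left? It is an ylide, neutral overall, with two formal charges on neighbouring atoms. N3 carries the positive charge and bears a methyl group, a double bond to C2 and a single bond to C6. C6 carries the negative charge and one hydrogen. C2 carries two hydrogens. C6 is joined to C8, and C8 is double-bonded to C10. C10 bears a pyridine ring, attached through the carbon next to the ring nitrogen, and the methyl carbon C5, which holds H5 and two further hydrogens.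

What is the molecule on the right? It is an uncharged amine whose nitrogen N3 bears two methyl groups, one of them built on C2, which now has three hydrogens. C5 has two hydrogens and is the terminal carbon of the diene.

Which bonds change between the carbons and N3? N3-C2 drops to a single bond. C8-C6 rises to a double bond. C10-C8 drops to a single bond. C5-C10 rises to a double bond.

Both levels are run on one set of geometries, from B3LYP-D3(BJ)/def2-SVP; the energies are electronic, in the gas phase; reaction energies are differences between the reactant and the product, each at its lowest located minimum. For this step the calculation gives a reaction energy of -13.9 kcal/mol at B3LYP-D3(BJ)/def2-SVP and of -21.7 kcal/mol at ωB97M-V/def2-TZVP; that is a shift of -7.8 kcal/mol. Over 127 counted steps of this class, the median shift is -4.5 kcal/mol, with eight of ten between -5.7 kcal/mol and -3.3 kcal/mol; this step is among those counted and lies under that span. On a further step of the class, the class's rule gives that step's reaction energy at ωB97M-V/def2-TZVP as the one at B3LYP-D3(BJ)/def2-SVP less 4.5 kcal/mol, allowing 1.2 kcal/mol (how far that span reaches from its median); it is the shift's spread that the margin measures: how near either level comes to the true value is another matter. For this step the rule yields -13.9 kcal/mol less 4.5 kcal/mol, that is -18.4 kcal/mol, against -21.7 kcal/mol at ωB97M-V/def2-TZVP, a gap of 3.3 kcal/mol, outside the margin; taken over unchanged, the value at B3LYP-D3(BJ)/def2-SVP would lie 7.8 kcal/mol from the one at ωB97M-V/def2-TZVP.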